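`CC(C)(C)[C:7]#[N+:8][S-:5].CS[CH:3]=[CH2:2]>>CS[C@@H:3]1[S:5][N:8]=[C:7](C(C)(C)C)[CH2:2]1`

`Fc1ccc([C:7]#[N+:8][S-:5])cc1.CS[CH:3]=[CH2:2]>>CS[C@H:3]1[S:5][N:8]=[C:7](c2ccc(F)cc2)[CH2:2]1`

One class holds both reactions shown: taken from left to right as drawn, either one is a 1,3-dipolar cycloaddition of a nitrile sulfide to an alkene.

Both reactions share one alkene on the left-hand side, methyl vinyl sulfide, with the methylthio group on C3 and a terminal methylene carbon at C2. Beside it stands a nitrile sulfide, a chain of C7, N8 and S5 with a triple bond between C7 and N8, a formal positive charge on N8 and a formal negative charge on S5. The right-hand side of each reaction is one neutral molecule, a five-membered ring of three carbons, one nitrogen and one sulfur. Two new bonds stand there that the left-hand side lacks: C7-C2 forms and S5-C3 forms, and these close the ring. C2-C3 drops to a single bond, and C7-N8 is a double bond on the right-hand side. No bond is broken outright; the two formal charges are gone. The one group that is changed is the substituent on C7: a tert-butyl group in the tert-butyl member, a 4-fluorophenyl group in the 4-fluorophenyl member. On both sides it is bonded directly to C7, an atom whose bonds change, and on the right-hand side C7 is the ring carbon between N8 and C2. The fluorine atom stands para to the phenyl carbon bonded to C7.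

Neither the kind of energy nor the level changes: each number is an electronic reaction energy at B3LYP-D3(BJ)/def2-SVP; reactants and products keep their gas-phase structures, and the solvent model is applied to these in a single-point calculation; either member's reaction energy is a difference between the separate, relaxed molecules of the two sides: right-hand side less left-hand side; a difference of 1.0 kcal/mol or less is too close to call; above that, the lower reaction energy is the more negative or less positive one.

The reaction energies in the gas phase are -46.1 kcal/mol (the tert-butyl member) and -46.9 kcal/mol (the 4-fluorophenyl member); with a difference of 0.8 kcal/mol no lower member is named.

In a conductor-like polarizable continuum model of toluene the tert-butyl member shows a reaction energy of -44.3 kcal/mol, the 4-fluorophenyl member one of -45.8 kcal/mol; the 4-fluorophenyl member's reaction energy is the lower of the two, by 1.5 kcal/mol.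

The difference, the 4-fluorophenyl member's reaction energy less the tert-butyl member's, is what a formal exchange would cost or give: the 4-fluorophenyl member's reaction forwards together with the tert-butyl member's backwards.

Between the gas phase and the conductor-like model of toluene the shifts in reaction energy are +1.8 kcal/mol for the tert-butyl member, +1.1 kcal/mol for the 4-fluorophenyl member; that takes the difference from -0.8 kcal/mol to -1.5 kcal/mol: a change of 0.7 kcal/mol.

In this class, where 1,131 pairs of 621 reactions are counted, the median sizes are 1.4 kcal/mol for the shift of a reaction energy and 0.4 kcal/mol for the change of a difference; in eight pairs out of ten the change stays at 0.8 kcal/mol or less; 879 pairs can be ranked in the gas phase, and in the conductor-like model of toluene the ranking is unchanged in 854, reversed in 1 and lost, as too close, in 24; the pairs counted for the class include this pair.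

For one more pair from the class, take the difference as it stands in the gas phase and use that value in the conductor-like model of toluene: eight pairs out of ten stay within 0.8 kcal/mol; of the 879 ranked pairs the ranking survives in 854; single reaction energies are shifted at least twice as much, 1.4 kcal/mol against 0.4 kcal/mol in the median; the counts compare one setting with the other and give no verdict on the continuum model.

For this pair the rule is off by 0.7 kcal/mol, a miss within the 0.8 kcal/mol that covers eight pairs in ten; no ranking can be given in the gas phase; in the conductor-like model of toluene the 4-fluorophenyl member is the lower.

How often such an estimate holds was counted on some computed cases of the class; for further cases it may hold less often.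

On the same geometries the more reliable ωB97M-V/def2-TZVP gives gas-phase reaction energies of -51.6 kcal/mol for the tert-butyl member and -53.9 kcal/mol for the 4-fluorophenyl member. By those values the 4-fluorophenyl member has the lower reaction energy.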